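`C[C:2](C#N)=[N+:7]=[N-:9].C1CC[C:5](=[S:6])CC1`

The ring of atoms in which the bonds change at the saddle point has five members, C2, N7, N9, C5 and S6, taken from the reaction `C[C:2](C#N)=[N+:7]=[N-:9].C1CC[C:5](=[S:6])CC1>>C[C@@:2]1(C#N)[N:7]=[N:9][C:5]2(CCCCC2)[S:6]1`. The step drawn here, read from left to right, is a 1,3-dipolar cycloaddition of a diazo compound to a thiocarbonyl group. The diazo compound is `C[C:2](C#N)=[N+:7]=[N-:9]`: its C2 bears a methyl group and a cyano group and stands double-bonded to N7, which carries the formal positive charge, while the terminal N9 carries the formal negative charge. The thiocarbonyl compound is `[S:6]=[C:5]1CCCCC1`, a saturated six-membered carbocycle in which C5 is the ring carbon double-bonded to S6. Two bonds form: C2-S6 joins the diazo carbon to sulfur, and N9-C5 joins the terminal nitrogen to the thiocarbonyl carbon. C2-N7 drops to a single bond, and S6-C5 drops to a single bond. The product `C[C@@:2]1(C#N)[N:7]=[N:9][C:5]2(CCCCC2)[S:6]1` holds a new ring in which C2 bears the methyl group, the cyano group, N7 and S6, and C5, shared with the carbocycle, bears S6 and N9; N7 and N9 carry no formal charge. B3LYP-D3(BJ)/def2-SVP, gas phase, for energies, geometries and harmonic frequencies alike; in this class two molecules meet at the saddle point, and both barriers count from the separated molecules. Zero-point energy is what a molecule's vibrations keep at absolute zero; a barrier takes in its change from starting point to saddle point. This step's barrier goes from 3.7 kcal/mol in electronic energy to 4.6 kcal/mol with zero-point energy: by +0.9 kcal/mol. The class is counted over 44 steps: their median correction is +1.4 kcal/mol, and four in five of them fall between +1.0 kcal/mol and +1.8 kcal/mol; the step told here lies under that range. For a further step of the class: its electronic barrier plus 1.4 kcal/mol, margin 0.4 kcal/mol: enough in at least four of five counted steps. Here: 3.7 kcal/mol plus 1.4 kcal/mol makes 5.1 kcal/mol, against 4.6 kcal/mol computed: 0.5 kcal/mol apart, outside the margin.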